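In the reaction `c1(c(c([c:7]c(c1)Cc1ccc(cc1)F)OC[CH:5]=[CH2:9])O)C(=O)c1ccc(cc1)Oc1ccccc1>>Oc1c(C(c2ccc(cc2)Oc2ccccc2)=O)cc([c:7]2c1OC[CH:5][CH2:9]2)Cc1ccc(F)cc1`, C7 is the radical centre of the central benzene ring, and it has two ring neighbours: one bears the fluorobenzyl group, the other the allyloxy chain. That chain runs from its oxygen through a methylene group to C5, and C9 is the terminal methylene carbon of the double bond C9-C5. The hydroxyl group sits next to the carbon bearing the allyloxy chain, and the aryl ketone stands opposite C7 in the ring. What happens here is a closure of a six-membered ring by an aryl radical onto an allyl group. C9-C7 is the new bond, and C9-C5 becomes a single bond, which leaves C5 as the radical centre of the product.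

Two questions open here: how close are C9 and C7 at the saddle point, and how much has the double bond changed there? The calculation finds a C9-C5 length of 1.32 Å at the reactant end of the path. The saddle point shows a C9-C7 distance of 2.33 Å at the transition state and C9-C5 measuring 1.34 Å in the transition structure.

What does this geometry cost in energy? For the energies, the measure is gas-phase electronic energy, from the path's first minimum. The neural network potential OrbMol v2 gave the coordinates and energies. The calculation puts the step at a 5.7 kcal/mol barrier. The barrier rests on a single starting conformer.

What of the closed ring? The optimised product has C9-C7 at 1.51 Å at the path's end and C9-C5 measuring 1.48 Å at the path's product end. How do the two sides compare in energy? This step carries a reaction energy of -38.6 kcal/mol, between the two end minima. The potential was trained to match ωB97M-V/def2-TZVPD.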